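Read as drawn, `[H]/[C-:8]=[N+:7](\O)C(C)=O.C[CH3:2]>>CC(=O)[N:7](O)[CH2:8][CH2:2]C` puts an acetyl group and a hydroxyl group on N7, and a double bond joins N7 to C8. The acetyl group is attached to N7 through its carbonyl carbon, which also bears a methyl group. Besides the double bond, C8 bears one hydrogen; it carries the formal minus charge of the molecule, and N7 carries the formal plus charge. The other molecule is ethane: C2 is one of its two carbons, with a methyl group and three hydrogens on it, H2 among them. This step takes the two molecules to one product.

What is called its class here: steps of two public data sets, computed anew, whose bonds form, break and change in order between the same elements and in the same pattern as this one's.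

Which bonds change, and between which atoms? C8-H2 forms and C8-C2 forms. C2-H2 breaks. C8-N7 drops to a single bond. H2 thus passes from C2 to C8, and C8 takes up C2 in the same step.

What stays as it is? The bond from C2 to its methyl group stands on both sides of the reaction. The acetyl group and the hydroxyl group stay on N7, and the hydrogen that C8 bears at the outset stays on C8.

What shape do the reacting atoms take at the saddle point? C8, C2 and H2 form a ring of three atoms there, and C8-N7 lies outside that ring.

What is new in the product, `C[CH2:2][CH2:8][N:7](O)C(C)=O`? C8, C2 and the methyl group form a propyl chain on N7, and the formal charges on N7 and C8 are gone. N7 now bears C8, the acetyl group and the hydroxyl group. C8 bears two hydrogens, the former H2 among them, and C2 bears two hydrogens besides its methyl group and C8.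

Both barriers are electronic energies in the gas phase, counted from the separated molecules, on geometries from B3LYP-D3(BJ)/def2-SVP. 27.4 kcal/mol at B3LYP/def2-SVP, 22.2 kcal/mol at B3LYP-D3(BJ)/def2-SVP: this step's barrier moves by -5.2 kcal/mol between the two. Among the 48 steps of its class computed alike the median move is -4.5 kcal/mol; between -6.2 kcal/mol and -3.6 kcal/mol lie eight of ten: this step lies inside that span. For a next step of this class computed alike: add the class's median to the barrier at B3LYP/def2-SVP and allow for 1.7 kcal/mol: in eight of ten or more of these steps the sum lay that near the barrier at B3LYP-D3(BJ)/def2-SVP. For this step too the sum came within the allowance: 22.9 kcal/mol, 0.7 kcal/mol from its barrier at B3LYP-D3(BJ)/def2-SVP; without the median added the miss is 5.2 kcal/mol; this step is one of the 48 steps counted.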